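`C[O:5][CH2:6][N:1](N)C=O`

A: Three atoms make up the ring at the saddle point: O5, C6 and H6. In the reactant `C[O:5][CH2:6][N:1](N)C=O`, C6 carries the methoxy oxygen O5, the hydrogen H6 and the nitrogen N1.

B: So the oxygen takes a hydrogen from the very carbon it leaves?

A: Yes. C6-O5 breaks, C6-H6 breaks, and O5-H6 forms, all in the same step. Methanol, `CO`, departs.

B: And what remains?

A: `[H]/[C-:6]=[N+:1](\N)C=O`. As drawn, C6 bears a negative formal charge and N1 a positive one. C6-N1, drawn single in the reactant, rises to a double bond. The amino group and the formyl group stay on N1 throughout.

B: Where do the geometries come from?

A: The saddle point and the minima on both sides were optimised at B3LYP-D3(BJ)/def2-SVP. Every other level is a single point on those structures.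

B: Then my questions are these. How high is the barrier at the level of the geometries? What do the other levels make of it? Does the dispersion term matter here?

A: A convention comes before any energy: unless something else is named, an energy here is an electronic energy at B3LYP-D3(BJ)/def2-SVP in the gas phase, and a barrier is counted from the minimum at the reactant end of the path.

B: Go on, then, one level after another.

A: For the climb out of the reactant minimum the calculation finds a 65.4 kcal/mol barrier in electronic energy above the minimum at the reactant end of the path at B3LYP-D3(BJ)/def2-SVP in the gas phase.

B: And with the dispersion term left out?

A: The step then has a 65.4 kcal/mol barrier in electronic energy above the minimum at the reactant end of the path at B3LYP/def2-SVP//B3LYP-D3(BJ)/def2-SVP in the gas phase.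

B: Next level.

A: There the saddle point stands at a 72.5 kcal/mol barrier in electronic energy above the minimum at the reactant end of the path at M06-2X/def2-TZVP//B3LYP-D3(BJ)/def2-SVP in the gas phase.

B: And the remaining one?

A: It yields a 69.5 kcal/mol barrier in electronic energy above the minimum at the reactant end of the path at ωB97M-V/def2-TZVP//B3LYP-D3(BJ)/def2-SVP in the gas phase.

B: Now the reaction energies. Where does the product end lie?

A: At the level of the geometries the computed result is a reaction energy in electronic energy between the minima at the two ends of the path at B3LYP-D3(BJ)/def2-SVP in the gas phase that comes to 56.7 kcal/mol. The same level minus the dispersion term has a reaction energy in electronic energy between the minima at the two ends of the path at B3LYP/def2-SVP//B3LYP-D3(BJ)/def2-SVP in the gas phase that comes to 56.2 kcal/mol.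

B: And the two single points with the other basis set?

A: One gives a reaction energy in electronic energy between the minima at the two ends of the path at M06-2X/def2-TZVP//B3LYP-D3(BJ)/def2-SVP in the gas phase that comes to 56.9 kcal/mol. The other gives a reaction energy in electronic energy between the minima at the two ends of the path at ωB97M-V/def2-TZVP//B3LYP-D3(BJ)/def2-SVP in the gas phase that comes to 54.8 kcal/mol.

B: Back to the barrier. What does the dispersion term do to it?

A: At B3LYP-D3(BJ)/def2-SVP, in electronic energy, the D3(BJ) dispersion term moves the barrier, counted from the minimum at the reactant end of the path, by 0.1 kcal/mol, which counts as about the same.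

B: And the shifts against the level of the geometries, in the same order?

A: Set against B3LYP-D3(BJ)/def2-SVP, M06-2X/def2-TZVP//B3LYP-D3(BJ)/def2-SVP raises the barrier, counted from the minimum at the reactant end of the path, by 7.1 kcal/mol, both in electronic energy in the gas phase.

B: The other?

A: Set against B3LYP-D3(BJ)/def2-SVP, ωB97M-V/def2-TZVP//B3LYP-D3(BJ)/def2-SVP raises the barrier, counted from the minimum at the reactant end of the path, by 4.0 kcal/mol, both in electronic energy in the gas phase.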